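The question is which bonds the step `C/[CH:9]=[CH:11]/[CH:10]=[CH:2]\[CH:4]=[CH:8]/[CH2:5]c1ccccc1>>C[CH2:9]\[CH:11]=[CH:10]/[CH:2]=[CH:4]\[CH:8]=[CH:5]/c1ccccc1` makes and breaks, and what each reacting atom bears on either side of the arrow.

H5-C9 has to form and H5-C5 has to break. As drawn, from left to right, this step is a [1,7]-sigmatropic hydrogen shift.

The reactant is an open chain of eight carbons, with a methyl carbon at one end and C5 at the other, and a phenyl group stands on C5. From the methyl carbon the chain runs through C9, C11, C10, C2, C4 and C8 to C5. Its three double bonds are C9-C11, C10-C2 and C4-C8. C9-C11 is drawn trans, while C10-C2 and C4-C8 are drawn cis. C5 is a methylene carbon: it bears H5, a second hydrogen, the phenyl group and C8. C9 bears the methyl group and one hydrogen and is doubly bonded to C11. H5 leaves C5 and arrives at C9, and these two atoms are the ends of a stretch of seven carbons, counted along the chain with both ends included.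

C11-C9 drops to a single bond, C2-C10 drops to a single bond and C8-C4 drops to a single bond. C10-C11 rises to a double bond, C4-C2 rises to a double bond and C5-C8 rises to a double bond. C11, C10, C2, C4 and C8 each bear one hydrogen on both sides of the arrow. The six-membered phenyl ring is drawn unchanged on both sides.

In the product, C5 bears the phenyl group and one hydrogen and stands in a double bond to C8. C9 bears the former H5, a second hydrogen and the methyl group, so the chain ends in an ethyl group, and all three double bonds are drawn cis.

Both barriers are electronic energies in the gas phase, counted from the reactant at its lowest located minimum, on geometries from B3LYP-D3(BJ)/def2-SVP.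

+2.5 kcal/mol: by so much this step's barrier moves from B3LYP-D3(BJ)/def2-SVP, 21.3 kcal/mol, to B3LYP-D3(BJ)/def2-TZVP, 23.8 kcal/mol.

Among the 151 steps of its class computed alike the median move is +2.1 kcal/mol; between +1.8 kcal/mol and +2.7 kcal/mol lie eight of ten: this step lies inside that span.

In eight of ten or more of these steps the class's median, added to the barrier at B3LYP-D3(BJ)/def2-SVP, gave the barrier at B3LYP-D3(BJ)/def2-TZVP to within 0.6 kcal/mol: on a next step of the class computed alike allow for that much.

For this step too the sum came within the allowance: 23.4 kcal/mol, 0.4 kcal/mol from its barrier at B3LYP-D3(BJ)/def2-TZVP.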